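`Clc1cccc([N:3]=[N+:5]=[N-:7])c1.CC(=O)[C:4]#[CH:1]`

I need to make two bonds: N3-C4 and N7-C1. The drawing asks me to break none. I write the step out to keep all the atoms in view: `Clc1cccc([N:3]=[N+:5]=[N-:7])c1.CC(=O)[C:4]#[CH:1]>>CC(=O)[c:4]1[n:3](-c2cccc(Cl)c2)[n:5][n:7][cH:1]1`. As drawn, from left to right, this step is a 1,3-dipolar cycloaddition of an azide to an alkyne.

I take the azide apart in my head: `Clc1cccc([N:3]=[N+:5]=[N-:7])c1`. Three nitrogens stand in a chain. N3 carries the aryl ring with its chlorine. N5 stands in the middle and bears the formal positive charge. N7 is the terminal atom and bears the formal negative charge. Now the alkyne: `CC(=O)[C:4]#[CH:1]`. C1 is the terminal carbon and bears the hydrogen. C4 bears the acetyl group. C4-C1 is drawn as a triple bond.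

Now I pair the ends. N3 goes to C4. N7 goes to C1. The product has a five-membered ring: `CC(=O)[c:4]1[cH:1][n:7][n:5][n:3]1-c1cccc(Cl)c1`. I check the count: the azide gives three ring atoms and the alkyne gives two. In that ring the aryl group and the acetyl group sit on neighbouring atoms, N3 and C4. C1 keeps its hydrogen. C4-C1 and N5-N7 both stand in the ring. The drawing changes no bond in the acetyl group or in the aryl ring.

That settles what the structures tell me. The energies and the state of the bonds along the path have to come from the calculation. Charges are IAO charges and bond orders are Wiberg bond orders in the IAO basis. For the energies, read every energy as electronic energy at B3LYP-D3(BJ)/def2-SVP in the gas phase unless the sentence names something else, and every barrier as measured from the complex of the two partners. The path has a single stage.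

I watch N3-C4 and N7-C1, the two bonds I have to make. At 4% of the stretch of the path in which the bonds change the electronic energy at B3LYP-D3(BJ)/def2-SVP in the gas phase is 11.5 kcal/mol above the complex of the two partners, with N3-C4 at 2.49 Å (bond order 0.07), N7-C1 at 2.41 Å (0.10).

How high is the barrier? The calculation finds a barrier of 18.1 kcal/mol in electronic energy above the complex of the two partners at B3LYP-D3(BJ)/def2-SVP in the gas phase. Beside it stands a barrier of 22.8 kcal/mol in electronic energy above the complex of the two partners at ωB97M-V/def2-TZVP//B3LYP-D3(BJ)/def2-SVP in the gas phase.

Where does the transition state lie? The two forming bonds have made 23% of their change in bond order at the transition state, on average: by that measure (under 40% early, over 60% late) it is early; where it lies on the way, in per cent of the stretch, is another measure.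

I go on along the path and look at N3-C4 and N7-C1 again. At 30% of the stretch of the path in which the bonds change the electronic energy at B3LYP-D3(BJ)/def2-SVP in the gas phase is 18.1 kcal/mol above the complex of the two partners, with N3-C4 at 2.26 Å (bond order 0.23), N7-C1 at 2.04 Å (0.37). At 30% of that stretch the path is not yet at its end: the energy there lies 81.2 kcal/mol above the minimum at the product end of the path. I note a reaction energy of -63.1 kcal/mol in electronic energy between the minima at the two ends of the path at B3LYP-D3(BJ)/def2-SVP in the gas phase.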